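Faced with `C[C:4](C)=[C:5](N)/[C:9](O)=[CH:6]\N>>C[C:4]1(C)[C:5](N)=[C:9](O)[CH:6]1N`, the forecaster thought of a four-electron electrocyclic ring closure. The drawing gives the atoms of that closure. The open chain runs through C4, C5, C9 and C6, with one double bond between C4 and C5 and a second between C9 and C6. C4 carries two methyl groups, C5 an amino group, C9 a hydroxyl group and C6 a second amino group. In the drawn product C4-C6 is a new bond that closes a four-membered ring of these same atoms. C9-C5 rises to a double bond, while C9-C6 drops to a single bond and C5-C4 drops to a single bond.

The forecaster reasoned that the amino groups and the hydroxyl group would push electron density into the diene. It reasoned that this donation would stabilize the planar conjugated chain. The forecaster expected the closure to give up the conjugation between the two double bonds and to build a small ring against that stabilization. The forecaster inferred that the step should be clearly uphill in energy. A strongly uphill step should push the saddle point toward the product side. The forecaster concluded that the forming C4-C6 bond should already be fairly short at that point. For the height of the climb the forecaster reasoned from the parent closure of a diene to a cyclobutene. The donor pattern was expected to stabilize the starting chain more than the ring, and it should therefore do little to lower the barrier. The final estimate would thus be a barrier near the parent value, a short forming bond and a late transition state.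

The computed path is next. The path has a single stage. The vibrational analysis gives a single imaginary frequency of 406i cm-1. The ring bond is the first geometric question. The path closes on a C4-C6 distance of 1.60 Å at the product end of the path, with a C4-C6 distance of 2.32 Å at the transition state on the way there. The forecast of 2.12 Å for C4-C6 came out 0.20 Å too short.

Next comes the bonding itself. By bond order is meant the Wiberg bond order in the IAO basis, by charge the IAO charge, at B3LYP-D3(BJ)/def2-SVP. The two ends of the chain begin as C4 with a charge of -0.06 e at the reactant end of the path and C6 with a charge of -0.10 e. On the same scale the calculation has C4 with a charge of -0.02 e at the transition state and C6 with a charge of -0.06 e. Then the four changing bonds. The new ring bond shows a C4-C6 bond order of 0.44, and C4-C6 has covered 46% of the way to its product bond order. The two outer bonds of the chain stand at a C9-C6 bond order of 1.25 and a C5-C4 bond order of 1.24, with the inner one at a C9-C5 bond order of 1.43. The blind forecast that the transition state would be late does not hold: the transition state is central.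

What remains is the energy of the step. Unless something else is named, an energy here is an electronic energy at ωB97M-V/def2-TZVP on geometries from B3LYP-D3(BJ)/def2-SVP in the gas phase, and a barrier is counted from the minimum at the reactant end of the path. The calculation places the closure at a 2.9 kcal/mol reaction energy in electronic energy between the minima at the two ends of the path at ωB97M-V/def2-TZVP//B3LYP-D3(BJ)/def2-SVP in the gas phase. At this level the step is less uphill than the forecaster expected. For the climb itself, the barrier in electronic energy above the minimum at the reactant end of the path in the gas phase, always with the saddle point and the minima on both sides as optimised at B3LYP-D3(BJ)/def2-SVP, comes to 42.9 kcal/mol at B3LYP-D3(BJ)/def2-SVP, 47.5 kcal/mol at M06-2X/def2-TZVP and 45.7 kcal/mol at ωB97M-V/def2-TZVP. The blind forecast of 37.0 kcal/mol for the barrier in electronic energy above the minimum at the reactant end of the path at ωB97M-V/def2-TZVP//B3LYP-D3(BJ)/def2-SVP in the gas phase came out 8.7 kcal/mol too low.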